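Bonds to make and unmake in `CCC/[CH:6]=[S+:2]/[O-:7].CC(C)(C)[C:8]#[CH:9]>>CCC[C@H:6]1[S:2][O:7][C:8](C(C)(C)C)=[CH:9]1`, by label: C6-C9 and O7-C8 are the two bonds that form, and no bond breaks outright. C6-S2 drops to a single bond. C9-C8 is a triple bond in the alkyne and a double bond in the product. S2-O7 is drawn as a single bond on both sides, so the drawing alone gives it no change.

Now the molecules, one at a time. The first is `CCC/[CH:6]=[S+:2]/[O-:7]`, a three-atom chain C6, S2, O7, with a formal plus on S2 and a formal minus on O7. The second is `[CH:9]#[C:8]C(C)(C)C`, a terminal alkyne with C8 and C9 as its two triple-bonded carbons. The product is `CCC[C@@H]1C=C(C(C)(C)C)OS1`, neutral as drawn, with no formal charges left. The step drawn here, read from left to right, is a 1,3-dipolar cycloaddition of a sulfine (a thiocarbonyl oxide) to an alkyne.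

Account of the step, atom by atom. C6 is the carbon end of the sulfine: it bears one hydrogen and a propyl group, and it is double-bonded to S2. O7 is the other end, terminal, bonded to S2 alone. On the alkyne, C8 bears the tert-butyl group, and C9 is the terminal carbon with its one hydrogen. The pairing as drawn joins C6 to the hydrogen-bearing C9, and O7 to the tert-butyl-bearing C8.

Reading the product around its ring: C6, S2, O7, C8, C9, then back to C6. That is a five-membered ring with sulfur and oxygen adjacent and one carbon-carbon double bond, C8 to C9. C6 is now a ring carbon with four single bonds, to S2, C9, its hydrogen and the propyl group, and the product is drawn with a defined stereocentre there. S2 has two neighbours in the ring, C6 and O7. C8 keeps its tert-butyl group, and C9 keeps its hydrogen.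

At the saddle point the reacting atoms form a ring of five atoms: C6, C9, C8, O7 and S2. Question to carry forward: how far have C6-C9 and O7-C8 come at that saddle point, and where does that stand among steps of this class?

At B3LYP-D3(BJ)/def2-SVP in the gas phase: electronic energies, counted from the complex of the two partners; a bond's progress is the share made of its change in Wiberg bond order between the path's two ends. 16.5 kcal/mol is the barrier, -59.5 kcal/mol the reaction energy. At the saddle point C6-C9 measures 2.12 Å (bond order 0.38) and O7-C8 measures 2.39 Å (bond order 0.22). At the saddle point the two forming bonds have come 29% of their way on the mean; its class, 405 steps computed alike, has a median of 30%, with eight of ten from 28% to 31%: this step lies at the lower edge of that span, within a point of its end. Up to a reaction energy of -57.5 kcal/mol, their median, these steps make up the more downhill half, with saddle points at a median of 29%; the other half at 30%: within a point of each other: in this class the two halves do not part; this step is of the more downhill half. Three classes computed alike, in the order of their median reaction energies, each with that median and with the median of how far the bonds have come at its saddle points: this step's own class, 405 steps: -57.5 kcal/mol, 30%; 36 steps of the kind a transfer of two hydrogens from an amine borane to an imine: -19.1 kcal/mol, 38%; 74 steps of the kind a loss of dinitrogen from a 2,5-disubstituted tetrazole to a nitrile imine: +20.4 kcal/mol, 68%. A next step of this step's class has 2 points to allow for around the class's median: eight of ten or more of its steps keep within that. The def2-SVP basis is too small for the bonds of oxidised sulfur. On the same geometries the more reliable ωB97M-V/def2-TZVP gives this step a barrier of 23.6 kcal/mol and a reaction energy of -50.4 kcal/mol. At ωB97M-V/def2-TZVP the median reaction energy for this step's class would be about -50 kcal/mol in place of -57.5 kcal/mol.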